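`C[O:5][C:7](=O)/[N:2]=[C:1](/C)O`

C1-O5 has to be made and C7-O5 has to be broken, and you can read both off the step as drawn: `C[O:5][C:7](=O)/[N:2]=[C:1](/C)O>>C[O:5][C:1](C)(O)[N:2]=[C:7]=O`. By its class are meant the steps of two public data sets, computed anew, that share its pattern of bonds formed, broken and changed in order between the same elements.

What are you looking at on the left? An open chain with N2 in its middle, joined to C1 on one side and to C7 on the other. N2 carries no hydrogen. C1 bears a methyl group and a hydroxyl group, and its bond to N2 is drawn double. C7 bears a carbonyl oxygen and a methoxy group, whose oxygen is O5, and its bond to N2 is drawn single. You will find no ring in this molecule and no formal charge on any atom.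

What kind of step is this? One molecule goes in and one comes out, made of the same atoms. O5 leaves C7, carrying its methyl group with it, and binds to C1, the other carbon of the chain. Does a hydrogen change places? No: as drawn, the hydroxyl hydrogen stays on its oxygen. The methyl group and the hydroxyl group remain on C1, and the carbonyl oxygen remains on C7.

Which other bonds take part? The two bonds to N2. C1-N2 drops to a single bond. C7-N2 rises to a double bond. And the saddle point? There the reacting atoms C1, N2, C7 and O5 form a ring of four atoms, with N2 and O5 each lying between the two carbons.

What is new in the product, `C[O:5][C:1](C)(O)[N:2]=[C:7]=O`? An isocyanate group, in which C7 is doubly bonded to both N2 and its oxygen, and a C1 that now bears four single bonds: to the methoxy oxygen O5, the hydroxyl group, the methyl group and N2.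

Counted from the minimum at the reactant end of the path: electronic energies, gas phase, geometries from B3LYP-D3(BJ)/def2-SVP throughout. The barrier of this step: 42.5 kcal/mol at M06-2X/def2-TZVP; 39.8 kcal/mol at ωB97M-V/def2-TZVP; the move, -2.7 kcal/mol. Over 72 steps of the class, computed alike, that change has a median of -3.7 kcal/mol; its middle eight tenths run from -4.5 kcal/mol to -2.5 kcal/mol: this step lies inside that span. In eight of ten or more of these steps the class's median, added to the barrier at M06-2X/def2-TZVP, gave the barrier at ωB97M-V/def2-TZVP to within 1.2 kcal/mol: on a next step of the class computed alike allow for that much. On this step itself 42.5 kcal/mol with the median added gives 38.8 kcal/mol, 1.0 kcal/mol from the 39.8 kcal/mol at ωB97M-V/def2-TZVP: within that allowance; taken as it is, the barrier at M06-2X/def2-TZVP misses that at ωB97M-V/def2-TZVP by 2.7 kcal/mol; this step is one of the 72 steps counted.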